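`CCC(C)=[C:9]=[O:7].C[C:3](F)=[C:6]=O`

Two bonds have to form, C3-C9 and C6-O7. No bond breaks outright, yet two others change: C3-C6 drops to a single bond, and C9-O7 drops to a single bond. What do the structures say about these atoms? In `CCC(C)=[C:9]=[O:7]`, C9 has two double bonds, one to O7 and one to the carbon bearing the methyl and ethyl groups. In `C[C:3](F)=[C:6]=O`, C3 carries a methyl group and a fluorine and has a double bond to C6, and C6 has a double bond to its own oxygen. The step drawn here, read from left to right, is a [2+2] cycloaddition of two ketenes to a 4-alkylidene beta-lactone (the diketene type). The product, `CC/C(C)=C1\OC(=O)[C@]1(C)F`, holds a four-membered ring with one oxygen in it, and a carbon-carbon double bond stands outside that ring.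

Before any number is taken on trust, what has to be known? First, where the structures come from. The saddle point and the minima on both sides were optimised at B3LYP-D3(BJ)/def2-SVP, and every other level here is a single point on those geometries. Three questions stay open. How high is the barrier at the level of the geometry? What does the reaction energy come to there? And a barrier is always a barrier at some level, so how far does each number differ from level to level?

The level is B3LYP-D3(BJ)/def2-SVP in the gas phase and the energies are given in electronic energy, unless something else is named; a barrier is counted from the separated molecules. For the climb to the saddle point, the calculation gives a 13.6 kcal/mol barrier in electronic energy above the separated molecules at B3LYP-D3(BJ)/def2-SVP in the gas phase. Across the whole step, it finds a -44.1 kcal/mol reaction energy in electronic energy between the separate, relaxed molecules of the two sides at B3LYP-D3(BJ)/def2-SVP in the gas phase.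

Now the basis set. The next name has the same functional as the level of the geometry and another basis set. What barrier comes out on those geometries? It comes to an 11.6 kcal/mol barrier in electronic energy above the separated molecules at B3LYP-D3(BJ)/6-31G(d)//B3LYP-D3(BJ)/def2-SVP in the gas phase. Across the step stands a -45.5 kcal/mol reaction energy in electronic energy between the separate, relaxed molecules of the two sides at B3LYP-D3(BJ)/6-31G(d)//B3LYP-D3(BJ)/def2-SVP in the gas phase. How large is the shift? Set against B3LYP-D3(BJ)/def2-SVP, B3LYP-D3(BJ)/6-31G(d)//B3LYP-D3(BJ)/def2-SVP lowers the barrier, counted from the separated molecules, by 2.0 kcal/mol, both in electronic energy in the gas phase.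

The next name differs in both functional and basis set. What does PBE0-D3(BJ)/def2-TZVP give for the saddle point? On those same geometries the calculation yields a 14.3 kcal/mol barrier in electronic energy above the separated molecules at PBE0-D3(BJ)/def2-TZVP//B3LYP-D3(BJ)/def2-SVP in the gas phase. For the step as a whole, there is a -47.0 kcal/mol reaction energy in electronic energy between the separate, relaxed molecules of the two sides at PBE0-D3(BJ)/def2-TZVP//B3LYP-D3(BJ)/def2-SVP in the gas phase. And the shift? Set against B3LYP-D3(BJ)/def2-SVP, PBE0-D3(BJ)/def2-TZVP//B3LYP-D3(BJ)/def2-SVP moves the barrier, counted from the separated molecules, by 0.7 kcal/mol, which counts as about the same, both in electronic energy in the gas phase.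

One name remains, and it too differs in both functional and basis set. What has to be asked of it is what was asked of the others. At the saddle point the calculation has a 19.3 kcal/mol barrier in electronic energy above the separated molecules at ωB97X-D/def2-TZVP//B3LYP-D3(BJ)/def2-SVP in the gas phase. For the step as a whole, it has a -43.9 kcal/mol reaction energy in electronic energy between the separate, relaxed molecules of the two sides at ωB97X-D/def2-TZVP//B3LYP-D3(BJ)/def2-SVP in the gas phase. What is the shift here? Set against B3LYP-D3(BJ)/def2-SVP, ωB97X-D/def2-TZVP//B3LYP-D3(BJ)/def2-SVP raises the barrier, counted from the separated molecules, by 5.7 kcal/mol, both in electronic energy in the gas phase.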